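The question: what happens, bond by bond, when `COc1cc[c:4](-[c:6]2[n:7][o:5][c:8](=O)[o:1]2)cc1` falls apart into `COc1ccc(N=C=O)cc1` and `O=C=O`, and how high is the barrier on the way?

On seeing the structures the forecaster thought that the five-membered ring would fragment in one concerted but asynchronous step. It reasoned that the weak N7-O5 bond would lengthen first and drive the migration of C4 from C6 to N7, and that the extrusion of carbon dioxide would lag behind.

As drawn, the ring holds C6, N7, O5, C8 and O1, with the aryl carbon C4 on C6 and a methoxy group para to C4. Three bonds break, C4-C6, N7-O5 and C8-O1, and one forms, C4-N7.

The forecaster reasoned that the methoxy group would feed electron density into the aryl ring and suit C4 for bridging between C6 and N7, and that this would lower the barrier. It expected a cost all the same for breaking the nitrogen-oxygen bond inside a rigid ring and pulling an aryl group across, and it guessed a barrier from that balance. The migration should be roughly midway at the transition state, with C4-C6 clearly stretched and C4 already bridging toward N7. The forecaster reasoned that C8-O1 would stretch less than C4-C6 since C8 would become linear only once the isocyanate nitrogen-carbon bond was established. The forecaster concluded that a largely broken N7-O5, a migration midway and a carbon dioxide loss just beginning would place the transition state centrally.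

For the energies, unless something else is named, an energy here is an electronic energy at ωB97M-V/def2-TZVP on geometries from B3LYP-D3(BJ)/def2-SVP in the gas phase, and a barrier is counted from the reactant at its lowest located minimum. Going from the intact ring to the saddle point means a barrier of 44.8 kcal/mol in electronic energy above the reactant at its lowest located minimum at ωB97M-V/def2-TZVP//B3LYP-D3(BJ)/def2-SVP in the gas phase. The blind forecast of 31.0 kcal/mol for the barrier in electronic energy above the reactant at its lowest located minimum at ωB97M-V/def2-TZVP//B3LYP-D3(BJ)/def2-SVP in the gas phase came out 13.8 kcal/mol too low. For the fragmentation as a whole the calculation gives a reaction energy of -35.9 kcal/mol in electronic energy between the separate, relaxed molecules of the two sides at ωB97M-V/def2-TZVP//B3LYP-D3(BJ)/def2-SVP in the gas phase.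

Now the geometry of the bonds that change. The optimised structures give a C4-C6 distance of 1.45 Å at the reactant end of the path and a C4-C6 distance of 1.52 Å at the transition state. The forecast of 1.85 Å for C4-C6 came out 0.33 Å too long. On the carbon dioxide side the structures give a C8-O1 distance of 1.38 Å at the reactant end of the path and a C8-O1 distance of 1.99 Å at the transition state. The forecast of 1.55 Å for C8-O1 came out 0.44 Å too short. The ring bond to nitrogen has an N7-O5 distance of 1.41 Å at the reactant end of the path and an N7-O5 distance of 1.96 Å at the transition state. The new bond to the aryl ring shows a C4-N7 distance of 2.12 Å and a C4-N7 distance of 1.39 Å at the product end of the path.

For the electronic structure, by bond order is meant the Wiberg bond order in the IAO basis, by charge the IAO charge, at B3LYP-D3(BJ)/def2-SVP. The two ring bonds that open have N7-O5 with a bond order of 0.34 at the transition state and C8-O1 with a bond order of 0.28. At the migrating carbon the calculation has C4-C6 with a bond order of 0.86 and C4-N7 with a bond order of 0.20. The isocyanate and carbon dioxide units carry C6-N7 with a bond order of 1.60, C6-O1 with a bond order of 1.45 and O5-C8 with a bond order of 1.64. The ring oxygens carry O5 with a charge of -0.21 e at the reactant end of the path and O5 with a charge of -0.33 e at the transition state, and then O1 with a charge of -0.30 e at the reactant end of the path and O1 with a charge of -0.45 e at the transition state.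

How far has each bond come? N7-O5 has covered 66% of the way to its product bond order, and C8-O1 has covered 72% of the way to its product bond order. C4-N7 has covered 18% of the way to its product bond order, and C4-C6 has covered 21% of the way to its product bond order. Along the path the bonds change in one stage. As for the sequence, along the path C8-O1 changes before C4-C6, and along the path C4-C6 lags behind N7-O5. The forecast that the extrusion of carbon dioxide would lag behind the migration does not hold. On average the four forming and breaking bonds stand at 44% of their change in bond order at the transition state. On the overall look of the saddle point, the blind forecast that the transition state would be central holds: this is a central transition state.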